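What sits on or beside the reacting atoms of `CO[c:3]1[cH:7][cH:1]o[cH:5]1.C/[N:2]=[CH:8]/c1ccncc1>>CO[C:3]1=[CH:7][C@@H:1]2O[C@H:5]1[C@@H:8](c1ccncc1)[N:2]2C`? In the five-membered ring, C3 carries the methoxy group and stands next to C5, while the ring oxygen links C5 to C1. C7 carries a hydrogen and no other group. On the other molecule, C8 bears the pyridine ring and N2 bears a methyl group. As drawn, C5-C8 and C1-N2 form, the ring oxygen becomes a bridge, C3-C7 rises to a double bond, and C5-C3, C7-C1 and C8-N2 each drop to a single bond. As drawn, from left to right, this step is a hetero-Diels-Alder reaction of a diene with a heterodienophile. The transition state in question is the exo one, with a ring of six reacting atoms.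

What could be anticipated before any energy was known? The forecaster reasoned that the furan ring would pay for the new bonds with its own ring stabilization. The forecaster reasoned that the methoxy group and the pyridine ring would help the two molecules pair. The forecaster judged the imine weakly activated, and it thought the new carbon-nitrogen bond weaker than a carbon-carbon bond. Those costs should weigh on the barrier. The price paid by the ring should also nearly cancel the gain from the two new bonds.

How high is the climb, then, and measured from what? Unless something else is named, barriers are counted from the separated molecules and given in electronic energy, in the gas phase, at ωB97M-V/def2-TZVP//B3LYP-D3(BJ)/def2-SVP. The calculation gives a barrier of 23.2 kcal/mol above the separated molecules, in electronic energy at ωB97M-V/def2-TZVP//B3LYP-D3(BJ)/def2-SVP in the gas phase. The blind forecast of 28.0 kcal/mol for the barrier in electronic energy above the separated molecules at ωB97M-V/def2-TZVP//B3LYP-D3(BJ)/def2-SVP in the gas phase came out 4.8 kcal/mol too high.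

Does that height belong to the saddle point alone, or also to the method that prices it? The barrier in electronic energy above the separated molecules in the gas phase, always with the saddle point and the minima on both sides as optimised at B3LYP-D3(BJ)/def2-SVP, comes to 21.1 kcal/mol at B3LYP-D3(BJ)/def2-SVP, 30.5 kcal/mol at B3LYP/6-31G(d), 20.0 kcal/mol at PBE0-D3(BJ)/def2-TZVP, 22.0 kcal/mol at ωB97X-D/def2-SVP and 23.2 kcal/mol at ωB97M-V/def2-TZVP. Two of these values can be followed as steps away from the method of the geometry. From B3LYP-D3(BJ)/def2-SVP to B3LYP/6-31G(d)//B3LYP-D3(BJ)/def2-SVP the barrier, counted from the separated molecules, rises by 9.4 kcal/mol; both barriers are in electronic energy in the gas phase. From B3LYP-D3(BJ)/def2-SVP to ωB97X-D/def2-SVP//B3LYP-D3(BJ)/def2-SVP the barrier, counted from the separated molecules, moves by 0.9 kcal/mol: the two values count as about the same; both barriers are in electronic energy in the gas phase.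

Does a surrounding medium move the barrier? At B3LYP-D3(BJ)/def2-SVP, in electronic energy, a conductor-like polarizable continuum model of acetonitrile in place of the gas phase moves the barrier, counted from the separated molecules, by 0.2 kcal/mol: the two values count as about the same. The other model of that solvent is next: at B3LYP-D3(BJ)/def2-SVP, in electronic energy, the SMD (solvation model based on density) continuum model of acetonitrile in place of the gas phase moves the barrier, counted from the separated molecules, by 0.2 kcal/mol: the two values count as about the same. A second solvent remains to be tried. At B3LYP-D3(BJ)/def2-SVP, in electronic energy, a conductor-like polarizable continuum model of toluene in place of the gas phase moves the barrier, counted from the separated molecules, by 0.2 kcal/mol: the two values count as about the same. Its other model closes the check: at B3LYP-D3(BJ)/def2-SVP, in electronic energy, the SMD (solvation model based on density) continuum model of toluene in place of the gas phase moves the barrier, counted from the separated molecules, by 0.2 kcal/mol: the two values count as about the same.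

Where does the step lead? The path ends with a reaction energy that comes to -4.4 kcal/mol between the minima at the two ends of the path, in electronic energy at ωB97M-V/def2-TZVP//B3LYP-D3(BJ)/def2-SVP in the gas phase. The same minima also carry a reaction energy that comes to 2.1 kcal/mol between the minima at the two ends of the path, in electronic energy at B3LYP-D3(BJ)/def2-SVP in the gas phase. The relaxed molecules give a reaction energy that comes to -7.8 kcal/mol between the separate, relaxed molecules of the two sides, in electronic energy at ωB97M-V/def2-TZVP//B3LYP-D3(BJ)/def2-SVP in the gas phase. The blind forecast of -8.0 kcal/mol for the reaction energy in electronic energy between the separate, relaxed molecules of the two sides at ωB97M-V/def2-TZVP//B3LYP-D3(BJ)/def2-SVP in the gas phase came out 0.2 kcal/mol too low, which counts as a hit.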